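`C[C@:11]12[CH:4]=[CH:6][C@H:1]([CH2:5][CH2:9]1)[C:8]([N+](=O)[O-])=[C:10]2C(F)(F)F>>C[c:11]1[cH:4][cH:6][cH:1][c:8]([N+](=O)[O-])[c:10]1C(F)(F)F.[CH2:5]=[CH2:9]`

`N#C[C@@:11]12[CH:4]=[CH:6][C@@H:1]([CH2:5][CH2:9]1)[C:8]([N+](=O)[O-])=[C:10]2C(F)(F)F>>N#C[c:11]1[cH:4][cH:6][cH:1][c:8]([N+](=O)[O-])[c:10]1C(F)(F)F.[CH2:5]=[CH2:9]`

As drawn, from left to right, either reaction is a retro-Diels-Alder loss of an alkene from a bicyclooctadiene to an arene.

The methyl member and the cyano member differ in one group, the one on C11: a methyl group in the methyl member, a cyano group in the cyano member. The rest of the two drawings is the same, except that the bicyclic skeletons are drawn as mirror images, which does not affect the barriers. Each reactant is a bicyclic molecule with the bridgehead carbons C11 and C1 joined by three two-carbon bridges. In the bridges C4-C6 and C8-C10 the two carbons are joined by a double bond, and in the third bridge C5-C9 is a single bond between two methylene carbons. C8 carries a nitro group, C10 carries a trifluoromethyl group, and C1 carries a hydrogen.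

In both reactions two bonds break, C11-C9 and C1-C5, one at each bridgehead. As drawn, no bond forms between atoms that were unbonded in the reactant. C5-C9 rises to a double bond, and these two carbons leave as ethene. The six atoms C11, C4, C6, C1, C8 and C10 remain as the ring of the arene. C11-C4, C11-C10, C6-C1 and C1-C8, drawn single in the reactant, gain double-bond character in that ring, and C4-C6 and C8-C10 become ring bonds of it.

The changed group sits directly on C11, an atom that loses a bond, and stays on C11 in the arene. Its neighbour in the ring, C10, bears the trifluoromethyl group, and the nitro group stands on C8 beside that. The products of each reaction are ethene and this trisubstituted benzene.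

One set of geometries, from B3LYP-D3(BJ)/def2-SVP, serves both kinds of energy, and the harmonic frequencies come from there too; the two barriers have the same kind of zero: the reactant at its lowest located minimum; the level B3LYP-D3(BJ)/def2-SVP and the gas phase apply to every barrier here; at 1.0 kcal/mol or less a gap counts as too close to call; 298.15 K and 1 atm, ideal gas, are the conditions of the free energies.

The methyl member's barrier stands at 28.5 kcal/mol and the cyano member's at 26.7 kcal/mol in electronic energy; the gap is 1.8 kcal/mol, and the lower barrier is the cyano member's.

In free energy the calculation gives 25.5 kcal/mol for the methyl member and 23.7 kcal/mol for the cyano member; the cyano member's is the lower by 1.8 kcal/mol.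

The barriers move by -3.0 kcal/mol for the methyl member and by -3.0 kcal/mol for the cyano member between electronic energy and free energy; the gap, the cyano member's barrier less the methyl member's, stays at -1.8 kcal/mol: unchanged to the tenth.

For the 130 pairs counted in this class, which 110 reactions make up, a barrier's move has a median size of 2.9 kcal/mol, a gap's move one of 0.2 kcal/mol, and eight of ten gaps move by no more than 0.6 kcal/mol; of the 61 pairs whose gap is called in electronic energy, the order in free energy is the same in 60, the reverse in none and too close to call in 1; this pair is among those counted.

When a further pair of the class is taken up, the gap in electronic energy carries over to free energy as it is, within 0.6 kcal/mol in eight cases of ten; against a gap's 0.2 kcal/mol, a barrier's own median move is 2.9 kcal/mol: twice as much or more; the 0.6 kcal/mol comes from the spread of the gaps' moves and says nothing of the error of the harmonic treatment.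

For this pair the gap's move is 0.0 kcal/mol: within the 0.6 kcal/mol that covers eight cases of ten; the pair's order holds: the cyano member has the lower barrier in electronic energy and in free energy.

How often such an estimate holds was counted on some computed cases of the class; for further cases it may hold less often.

On the same geometries the more reliable ωB97M-V/def2-TZVP gives electronic barriers of 35.5 kcal/mol for the methyl member and 34.8 kcal/mol for the cyano member. By those values the two barriers are too close to rank. In free energy, by the same corrections as above, they become 32.5 kcal/mol for the methyl member and 31.8 kcal/mol for the cyano member, so there the two barriers are too close to rank.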